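Exam question: how does the reaction `Fc1ccccc1[C:5]#[N+:8][CH-:9][C:6](C(F)(F)F)=[CH2:7]>>Fc1ccccc1[C:5]1=[N:8][CH:9]=[C:6](C(F)(F)F)[CH2:7]1` run along its path, and how high is its barrier?

The answer begins at the reactant end of the path, with `[CH2:7]=[C:6]([CH-:9][N+:8]#[C:5]c1ccccc1F)C(F)(F)F`, where no bond has changed yet. The labelled atoms form an open chain in the order C5, N8, C9, C6, C7. C5 carries the fluorinated benzene ring and is drawn with a triple bond to N8, which bears the formal positive charge. N8 is joined to C9, a carbon with one hydrogen and the formal negative charge. C9 is joined by a single bond to C6, which carries the trifluoromethyl group, and C6 is drawn with a double bond to C7, the methylene end.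

As drawn, from left to right, this step is a 1,5-electrocyclisation of a C-vinyl nitrile ylide.

On the other side of the arrow, `Fc1ccccc1[C:5]1=[N:8][CH:9]=[C:6](C(F)(F)F)[CH2:7]1` holds a five-membered ring with one nitrogen atom, and it carries no formal charges. The one bond drawn as new is C5-C7, which forms between the two ends of the chain. C9-C6 rises to a double bond and C6-C7 drops to a single bond. C5-N8 goes from triple as drawn to double as drawn. The fluorinated ring stays on C5 and the trifluoromethyl group stays on C6 on both sides of the arrow.

For the numbers from here on, unless something else is named, barriers are counted from the minimum at the reactant end of the path and given in electronic energy, in the gas phase, at B3LYP-D3(BJ)/def2-SVP; by bond order is meant the Wiberg bond order in the IAO basis. The atoms to look at are C5 and C7: 1% into the stretch of the path in which the bonds change, the electronic energy at B3LYP-D3(BJ)/def2-SVP in the gas phase stands at 9.0 kcal/mol above the minimum at the reactant end of the path; C5-C7 is 2.80 Å long (bond order 0.14). Along the path the bonds change in one stage.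

Where does the transition state lie on the path? The transition state comes at 33% of the stretch of the path in which the bonds change. How far has the bond change come at that saddle point? Judged by how far the bond change has come at the transition state, 26% (under 40% early, over 60% late), the transition state is early; the per cent of the stretch says where it lies on the way, which is another measure. How high does the saddle point stand? The calculation gives a 12.3 kcal/mol barrier above the minimum at the reactant end of the path, in electronic energy at B3LYP-D3(BJ)/def2-SVP in the gas phase and a 10.1 kcal/mol barrier above the minimum at the reactant end of the path, in electronic energy at ωB97M-V/def2-TZVP//B3LYP-D3(BJ)/def2-SVP in the gas phase.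

Where along the stretch is the new bond C5-C7 midway through its change? C5-C7 reaches half of its change at 52% of the stretch of the path in which the bonds change. The bond to look at now is C5-C7: 76% into the stretch of the path in which the bonds change, the electronic energy at B3LYP-D3(BJ)/def2-SVP in the gas phase stands at 6.5 kcal/mol below the minimum at the reactant end of the path; C5-C7 is 1.93 Å long (bond order 0.81). At 76% of that stretch the path is not yet at its end: the energy there lies 34.2 kcal/mol above the minimum at the product end of the path. The step comes out with a reaction energy of -40.7 kcal/mol between the minima at the two ends of the path, in electronic energy at B3LYP-D3(BJ)/def2-SVP in the gas phase. With the geometries unchanged, a better level, ωB97M-V/def2-TZVP, gives this step a reaction energy of -48.6 kcal/mol.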